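`COC(OC)[C@@:4]1(C)[CH2:3][O:2][C:6]1=O`

On C4 of the four-membered ring sit a methyl group and a dimethoxymethyl group, whose carbon carries two methoxy groups and one hydrogen, and C4 has no hydrogen of its own. Its ring neighbours are C3, a methylene carbon, and C6, the carbonyl carbon, with the ring oxygen O2 bridging C3 and C6. The step as drawn is `COC(OC)[C@@:4]1(C)[CH2:3][O:2][C:6]1=O>>COC(OC)[C:4](C)=[CH2:3].O=[C:6]=[O:2]`. As drawn, from left to right, this step is a loss of carbon dioxide from a beta-lactone ([2+2] cycloreversion to an alkene).

Two bonds break, C4-C6 and C3-O2, and they stand opposite each other in the ring. The larger product is `COC(OC)[C:4](C)=[CH2:3]`, an alkene in which C4-C3 rises to a double bond, with C3 as the methylene end and the methyl and dimethoxymethyl groups on C4 at the other end. The second product is `O=[C:6]=[O:2]`, carbon dioxide, in which O2-C6 rises to a double bond and C6 holds O2 and the former carbonyl oxygen. O2 leaves C3 and stays with C6. Both double bonds join atoms already bonded in the ring. All three molecules are neutral, with no formal charges. C4 is drawn with a defined configuration in the reactant and as a plain alkene carbon in the product.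

The energies are electronic, in the gas phase; the two levels differ in how the energy is computed, not in the structures: the geometries are those of B3LYP-D3(BJ)/def2-SVP; a reaction energy is the difference between the separate, relaxed molecules of the two sides. For this step the calculation gives a reaction energy of -11.2 kcal/mol at M06-2X/def2-TZVP and of -9.4 kcal/mol at ωB97M-V/def2-TZVP: the reaction energy shifts by +1.8 kcal/mol. Within the class, over 172 counted steps, the median shift is +1.9 kcal/mol, with eight of ten between +1.2 kcal/mol and +2.3 kcal/mol; this step is among those counted and lies inside that span. With a further step of this class in hand, its reaction energy at M06-2X/def2-TZVP plus 1.9 kcal/mol stands for the one at ωB97M-V/def2-TZVP, give or take 0.7 kcal/mol, as far as that span reaches from the median; that margin is on the change of level alone. For this step the rule yields -11.2 kcal/mol plus 1.9 kcal/mol, that is -9.3 kcal/mol, against -9.4 kcal/mol at ωB97M-V/def2-TZVP, a gap of 0.1 kcal/mol, inside the margin.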